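Start from the bonds to be made and broken, by label, in the drawn step: `C1[CH:6]=[CH:4][CH:2]=[CH:9]1.CNC(=O)[CH:3]=[CH2:8]>>CNC(=O)[C@@H:3]1[C@H:9]2C[C@H:6]([CH:4]=[CH:2]2)[CH2:8]1`. As drawn, from left to right, this step is a Diels-Alder reaction.

C6-C8 and C9-C3 are the two new bonds on the product side, and neither exists on the left. No bonded pair of atoms comes apart; what is gone are three double bonds. Two separate molecules stand on the left. One is cyclopentadiene, a five-membered carbon ring with double bonds C6-C4 and C2-C9 and an unlabelled methylene carbon linking C6 to C9. C6 and C9 carry one hydrogen each. The other is an open-chain amide with the double bond C8-C3: C8 is a methylene end with two hydrogens, and C3 carries one hydrogen and the methylcarbamoyl group. One bicyclic molecule stands on the right. Its six-membered ring runs through C3, C9, C2, C4, C6 and C8, and the unlabelled methylene bridges C6 and C9. C6-C4, C2-C9 and C8-C3 each drops to a single bond. C4-C2 rises to a double bond. The methylcarbamoyl group stays on C3, and C3, C6 and C9 are drawn as stereocentres in the product.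

Each reaction energy is taken between the separate, relaxed molecules of the two sides; the two levels differ in how the energy is computed, not in the structures: the geometries are those of B3LYP-D3(BJ)/def2-SVP; the comparison is of electronic energies in the gas phase. For this step the calculation gives a reaction energy of -27.6 kcal/mol at B3LYP-D3(BJ)/def2-SVP and of -20.3 kcal/mol at B3LYP-D3(BJ)/def2-TZVP: a shift of +7.3 kcal/mol. Over 4,069 counted steps of this class, the same change of level shifts the reaction energy by +7.6 kcal/mol in the median, by +5.0 kcal/mol to +8.9 kcal/mol in eight of ten; among those counted, this step lies inside that span. On a further step of the class, its reaction energy at B3LYP-D3(BJ)/def2-SVP plus 7.6 kcal/mol stands for the one at B3LYP-D3(BJ)/def2-TZVP; 2.6 kcal/mol is the margin, that span's farthest reach from its median; it is the shift's spread that the margin measures: how near either level comes to the true value is another matter. On this step: -27.6 kcal/mol plus 7.6 kcal/mol gives -20.0 kcal/mol; at B3LYP-D3(BJ)/def2-TZVP the calculation gives -20.3 kcal/mol, a gap of 0.3 kcal/mol, inside the margin. With the geometries unchanged, a better level, ωB97M-V/def2-TZVP, gives this step a reaction energy of -29.7 kcal/mol.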